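Start with the quinone, `O=C1C=CC(=O)[CH:5]=[C:7]1F`, and look at what sits on its ring carbons C5 and C7. C7 carries a fluorine, C5 carries a hydrogen, and each of them stands next to a carbonyl carbon of the ring. Now take the diene, `FC(F)(F)/[CH:8]=[CH:4]/[CH:3]=[CH2:6]`. Its end C6 is a plain methylene, and its other end, C8, carries a trifluoromethyl group.

Which bonds have to form? Put the two molecules together as drawn and you get `FC(F)(F)/[CH:8]=[CH:4]/[CH:3]=[CH2:6].O=C1C=CC(=O)[CH:5]=[C:7]1F>>O=C1C=CC(=O)[C@@H:5]2[C@@H:8](C(F)(F)F)[CH:4]=[CH:3][CH2:6][C@:7]12F`. You can read it straight off the labels: C6-C7 forms and C8-C5 forms, and the reacting atoms make a ring of six atoms at the transition state. Along the path C3-C4 gains double-bond character, C4-C8 drops to a single bond, C6-C3 drops to a single bond and C7-C5 drops to a single bond.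

What differs from one member to the next? The quinone is the same in all four, and the change sits on the diene. Beside the trifluoromethyl diene you have `[CH2:6]=[CH:3]/[CH:4]=[CH:8]/C` with a methyl group, `[CH2:6]=[CH:3]/[CH:4]=[CH:8]/F` with a fluoro group and `[CH2:6]=[CH:3]/[CH:4]=[CH:8]/Br` with a bromo group. In every member the varied group stands directly on C8, a reacting atom, and C6 keeps its two hydrogens. You can sort the members as drawn: in the methyl and trifluoromethyl members a carbon sits on C8, and in the fluoro and bromo members a halogen atom sits there.

What should that group do to the barrier? The forecaster reasoned that the barrier would depend mainly on how well the diene supplies electron density to the quinone. It argued that the methyl group would push density into the diene, and the methyl member should have the lowest barrier. The forecaster expected that the trifluoromethyl group would drain the diene and that this member would have the highest barrier. The forecaster thought that both halogens would pull by induction and give through their lone pairs. It reasoned that bromine would deplete the diene less than fluorine and, mistakenly, that bromine would donate more effectively (fluorine is the better lone-pair donor), and on that reasoning the bromo member should sit below the fluoro member. Both halogen members would then lie between the other two.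

Now for the energies: the level is ωB97M-V/def2-TZVP//B3LYP-D3(BJ)/def2-SVP in the gas phase and the energies are given in electronic energy, unless something else is named; a barrier is counted from the separated molecules. Each member's transition state is the exo one; the endo paths are not compared here. How high is each climb? The blind forecast that the barriers would rise in the order the methyl member, the bromo member, the fluoro member and the trifluoromethyl member holds as far as the calculation tells them apart: in rising order of the barrier in electronic energy above the separated molecules at ωB97M-V/def2-TZVP//B3LYP-D3(BJ)/def2-SVP in the gas phase: the methyl member, 15.6 kcal/mol; the fluoro member, 18.3 kcal/mol, and the bromo member, 19.1 kcal/mol, about the same; the trifluoromethyl member, 21.6 kcal/mol. Across the four, the calculation finds a range of 6.0 kcal/mol between the lowest and the highest value of the barrier in electronic energy above the separated molecules at ωB97M-V/def2-TZVP//B3LYP-D3(BJ)/def2-SVP in the gas phase in the series. Beside it stands a range of 5.6 kcal/mol between the lowest and the highest value of the barrier in electronic energy above the separated molecules at B3LYP-D3(BJ)/def2-SVP in the gas phase in the series.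

Where does each member end up once the ring is closed? In rising order of the reaction energy in electronic energy between the separate, relaxed molecules of the two sides at ωB97M-V/def2-TZVP//B3LYP-D3(BJ)/def2-SVP in the gas phase: the methyl member, -45.0 kcal/mol, and the bromo member, -44.8 kcal/mol, and the fluoro member, -44.5 kcal/mol, and the trifluoromethyl member, -44.4 kcal/mol, about the same.

A word on terms before we go inside the transition state: by bond order is meant the Wiberg bond order in the IAO basis, by charge the IAO charge, at B3LYP-D3(BJ)/def2-SVP. How far have the forming bonds come there? The two forming bonds have made 36% of their change in bond order on average at the transition state of the trifluoromethyl member, and the two forming bonds have made 37% of their change in bond order on average at the transition state of the methyl member. The two forming bonds have made 35% of their change in bond order on average at the transition state of the fluoro member, and the two forming bonds have made 36% of their change in bond order on average at the transition state of the bromo member. The transition state is early in all four members.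

And how evenly do the two bonds change? In the trifluoromethyl member you find a synchronicity of 0.99 at the transition state of the trifluoromethyl member, and C6-C7 and C8-C5 are about equally far along at the transition state of the trifluoromethyl member. The remaining three carry a synchronicity of 0.85 at the transition state of the methyl member, a synchronicity of 0.93 at the transition state of the fluoro member and a synchronicity of 0.89 at the transition state of the bromo member.

Now the charges. Look at C5, the atom that meets C8. The calculation has -0.21 e on C5 at the transition state of the trifluoromethyl member and -0.23 e on C5 at the transition state of the methyl member. Beside them stand -0.24 e on C5 at the transition state of the fluoro member and -0.22 e on C5 at the transition state of the bromo member.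

What about C8 itself, the atom that holds the varied group? In rising order of the charge on C8 at the transition state: the bromo member, -0.17 e, and the trifluoromethyl member, -0.16 e, about the same; the methyl member, -0.05 e; the fluoro member, 0.21 e.

Does the charge on C8 go along with the barrier here?

Among the four members, in three of the four pairs that differ in both, the lower barrier in electronic energy above the separated molecules at ωB97M-V/def2-TZVP//B3LYP-D3(BJ)/def2-SVP in the gas phase goes with the more positive charge on C8 at the transition state, in the other one with the more negative; in one further pair the barrier differs though that charge does not.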